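How do this methyl-bearing ring and this ester react with each other, and how high is the barrier of that step?

Start with the groups on and beside the reacting atoms, as drawn here: `C[c:9]1[n:4][cH:10][cH:2][n:7][n:1]1.COC(=O)[CH:11]=[CH2:6]>>COC(=O)[C@H:11]1[C@@:9]2(C)[N:4]=[CH:10][C@H:2]([N:7]=[N:1]2)[CH2:6]1`. The first molecule is a six-membered ring with three nitrogens, N1, N4 and N7. C9 carries the methyl group and stands between N1 and N4, while N1 is bonded directly to N7. C2 and C10 carry one hydrogen each and are bonded to each other, C2 next to N7 and C10 next to N4. In the second molecule C11 carries the ester group, and C6 is the methylene end of the carbon-carbon double bond.

Now walk across the arrow. In the product C9 is bonded to C11, so the methyl-bearing carbon and the ester-bearing carbon are neighbours. C2 is bonded to C6, so the methylene end is attached to the ring carbon that keeps its hydrogen. Those are the two bonds that form in this step: C9-C11 and C2-C6.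

C9 and C2 lie opposite each other in the starting ring, with N4 and C10 on one side and N1 and N7 on the other, so the new links span that ring. The result is a bridged structure: C9 and C2 are the bridgeheads, joined by three bridges of two atoms each, namely N4 and C10, N1 and N7, and C11 and C6. C9 now has four neighbours, the methyl carbon, N1, N4 and C11, and C2 has four as well, C10, N7, C6 and its hydrogen. The nitrogens all stay in the product. Both new bonds belong to this one step, and the height of its saddle point is the next question.

Each number in a solvent rests on single points at the gas-phase geometries, in electronic energy at B3LYP-D3(BJ)/def2-SVP, and is set against the gas phase; the barrier is counted from the complex of the two partners; up to 0.5 kcal/mol counts as about the same. The calculation finds a barrier of 22.1 kcal/mol in the gas phase. Acetonitrile lowers the barrier by 0.4 kcal/mol in the conductor-like model and leaves it unchanged to the tenth of a kcal/mol in SMD: both count as about the same as in the gas phase. Toluene lowers the barrier by 0.3 kcal/mol in the conductor-like model and raises it by 0.5 kcal/mol in SMD: both count as about the same as in the gas phase. Between the two solvents in the conductor-like model the barrier differs by 0.1 kcal/mol, which counts as about the same. The charges are IAO charges. The labelled atoms are the ring atoms C9, N4, C10, C2, N7 and N1 and the carbons C11 and C6 of the double bond: C9-C11 and C2-C6 form, C11-C6, C9-N1, C9-N4, N7-C2 and C10-C2 drop to single bonds, and N1-N7 and N4-C10 rise to double bonds. Signs aside, the labelled atoms bear about as much charge at the transition state as at the reactant end of the path. Take 100 steps computed alike whose labelled atoms bear about as much charge, signs aside, at the transition state: acetonitrile in the conductor-like model lowers the barrier in 51 of them, leaves it about the same in 33 and raises it in 16; this step is among the 33 with about the same barrier; in SMD acetonitrile leaves this step's barrier about the same.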